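Groups on the reacting atoms, straight off the drawing: `COC(=O)C[C:2]1=[N:5][C@@H:7](C)[CH2:8]1>>COC(=O)C[C:2](/[N:5]=[CH:7]\C)=[CH2:8]`. The step drawn here, read from left to right, is a four-electron ring opening of a 1-azetine. The reactant holds a ring of four atoms, C2, N5, C7 and C8, in that order around the ring, with C8 bonded back to C2. C2 is the imine carbon: it holds the double bond to N5 and carries the side chain outside the ring, a methylene group leading to a methyl ester. N5 has its two ring neighbours and bears no hydrogen. C7, bonded to N5, carries a methyl group and one hydrogen, and it is the one stereocentre of the molecule. C8 is a ring methylene with two hydrogens, bonded to C7 on one side and to C2 on the other. The ester group stands one methylene away from C2, and none of its atoms carries a label.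

Four bonds change in this one step. C8-C7 breaks, and it is the one ring bond that is lost outright. C2-N5 drops to a single bond. C8-C2 rises to a double bond. N5-C7 rises to a double bond. The product is an open chain with two new double bonds, joined through the C2-N5 single bond. C8 is now a terminal methylene on C2, and C2 still bears its side chain. C7 now bears one hydrogen and the methyl group, and as drawn C2 and that methyl stand on the same side of the N5-C7 double bond. The stereocentre at C7 is gone.

Both barriers are electronic energies in the gas phase, counted from the reactant at its lowest located minimum, on geometries from B3LYP-D3(BJ)/def2-SVP. At B3LYP-D3(BJ)/def2-SVP this step's barrier is 37.9 kcal/mol, at B3LYP-D3(BJ)/def2-TZVP 37.1 kcal/mol: a move by -0.8 kcal/mol. Among the 328 steps of its class computed alike the median move is -1.3 kcal/mol; between -1.7 kcal/mol and -0.7 kcal/mol lie eight of ten: this step lies inside that span. The barrier at B3LYP-D3(BJ)/def2-SVP with the class's median added came within 0.6 kcal/mol of the barrier at B3LYP-D3(BJ)/def2-TZVP in eight of ten or more of these steps: allow for as much on a next step of the class. Tried on this step: 36.6 kcal/mol expected, 37.1 kcal/mol found at B3LYP-D3(BJ)/def2-TZVP: off by 0.5 kcal/mol, inside the allowance.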